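`C=C/[CH:3]=[N+:7](/C)[CH2-:4].C/[CH:6]=[CH:1]/OC(F)(F)F`

Start with the ring of five atoms in which the bonds change: C3, N7 and C4 from one partner, C6 and C1 from the other. Here is the step as drawn: `C=C/[CH:3]=[N+:7](/C)[CH2-:4].C/[CH:6]=[CH:1]/OC(F)(F)F>>C=C[C@@H:3]1[N:7](C)[CH2:4][C@@H:6](C)[C@@H:1]1OC(F)(F)F`. The step drawn here, read from left to right, is a 1,3-dipolar cycloaddition of an azomethine ylide to an alkene. What do you read off the drawing? Two bonds form, C3-C1 and C4-C6. C3-N7 and C1-C6 each drops to a single bond. The product holds a five-membered ring with N7 in it. In that ring C3 carries the vinyl group, C1 the trifluoromethoxy group, and C6 and N7 a methyl group each. The saddle point between the two ends is endo.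

So how high is the barrier of this step? Which kind of energy do you quote, and from which starting point do you count? Fix the ground before any number appears. The setting, unless another is named: electronic energy, ωB97M-V/def2-TZVP//B3LYP-D3(BJ)/def2-SVP, the gas phase, with a barrier measured from the separated molecules.

On that ground the calculation arrives at a 5.4 kcal/mol barrier above the separated molecules, in electronic energy at ωB97M-V/def2-TZVP//B3LYP-D3(BJ)/def2-SVP in the gas phase. Now walk through the kinds of energy, staying with the separated molecules. The next term is the energy of vibration that a molecule keeps even in its lowest vibrational state. With that term included, you have a 7.2 kcal/mol barrier above the separated molecules, in electronic energy with zero-point energy at ωB97M-V/def2-TZVP//B3LYP-D3(BJ)/def2-SVP in the gas phase. What about enthalpy? Here you meet a 6.4 kcal/mol barrier above the separated molecules, in enthalpy at ωB97M-V/def2-TZVP//B3LYP-D3(BJ)/def2-SVP in the gas phase. And free energy? The saddle point now stands at a 21.3 kcal/mol barrier above the separated molecules, in free energy (harmonic, 1 atm) at ωB97M-V/def2-TZVP//B3LYP-D3(BJ)/def2-SVP in the gas phase. What do the low modes do? Their treatment brings a 21.6 kcal/mol barrier above the separated molecules, in free energy (low modes after Grimme, 1 atm) at ωB97M-V/def2-TZVP//B3LYP-D3(BJ)/def2-SVP in the gas phase. Then take the standard state. The harmonic treatment now gives a 19.4 kcal/mol barrier above the separated molecules, in free energy (harmonic, 1 M) at ωB97M-V/def2-TZVP//B3LYP-D3(BJ)/def2-SVP in the gas phase. Beside it stands a 19.7 kcal/mol barrier above the separated molecules, in free energy (low modes after Grimme, 1 M) at ωB97M-V/def2-TZVP//B3LYP-D3(BJ)/def2-SVP in the gas phase.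

Now move the zero. The two partners also form a complex, and you can begin the count there. From that complex the calculation reports a 9.3 kcal/mol barrier above the complex of the two partners, in electronic energy at ωB97M-V/def2-TZVP//B3LYP-D3(BJ)/def2-SVP in the gas phase. The free-energy count from the same place comes to a 13.7 kcal/mol barrier above the complex of the two partners, in free energy (harmonic, 1 M) at ωB97M-V/def2-TZVP//B3LYP-D3(BJ)/def2-SVP in the gas phase. How far apart do the two zeros lie? Counted from the complex of the two partners the barrier in electronic energy at B3LYP-D3(BJ)/def2-SVP in the gas phase is 6.2 kcal/mol higher than counted from the separated molecules. Keep basis-set superposition in mind: with a double-zeta basis, partners that sit close use each other's basis functions, so the complex and the saddle point both come out a few kcal/mol too low relative to the separated molecules.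

Where does the step lead? The step shows a reaction energy that comes to -60.8 kcal/mol between the minima at the two ends of the path, in electronic energy at ωB97M-V/def2-TZVP//B3LYP-D3(BJ)/def2-SVP in the gas phase. The calculation reaches a reaction energy that comes to -51.7 kcal/mol between the minima at the two ends of the path, in electronic energy at B3LYP-D3(BJ)/def2-SVP in the gas phase. Endo and exo go by the alkene's methyl group here, and not by its ether group.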